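Reading `C[C:10]1=[CH:4][CH2:9][S:6](=O)(=O)[CH2:2][CH:5]=[C:7]1c1ccco1>>C/[C:10]([CH:4]=[CH2:9])=[C:7](\c1ccco1)[CH:5]=[CH2:2].O=[S:6]=O` as a synthetic chemist, I look at what sits on or next to the atoms that react. C10 carries a methyl group. C7 carries a furan ring, joined through the furan carbon next to its oxygen. These two carbons are bonded to each other, and they are the only ring carbons with a substituent. C4 and C5 each carry one hydrogen. C9 and C2 are methylene groups, each bonded to the sulfur S6, and S6 also carries two doubly bonded oxygens. Going round the seven-membered ring from the sulfur, the atoms are S6, C9, C4, C10, C7, C5 and C2, with the ring double bonds at C4-C10 and C7-C5.

As drawn, from left to right, this step is a cheletropic loss of sulfur dioxide from a 2,7-dihydrothiepine 1,1-dioxide to a hexa-1,3,5-triene whose middle double bond is cis along the chain.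

In the triene that forms, the chain runs cis through the middle double bond, so the two other groups on that bond, one of them a methyl group, stand cis to each other; whether the bond is labelled E or Z depends only on the priority ranks of its groups.

Now the bonds, one at a time. Two bonds break, C9-S6 and C2-S6, and both belong to the sulfur. The sulfur departs with its two oxygens as `O=S=O`. The ring opens, and what stays behind is the chain of `[CH2:9]=[CH:4]/[C:10](C)=[C:7](\[CH:5]=[CH2:2])c1ccco1`, with six carbons in the order C9, C4, C10, C7, C5, C2. No new bond joins atoms that were apart in the ring. The rest of the change lies in the bonds between those six carbons. C9-C4 rises to a double bond. C5-C2 rises to a double bond. C10-C7 rises to a double bond. C4-C10 drops to a single bond. C7-C5 drops to a single bond. C9 and C2 end up as the two methylene ends of the chain. C10 keeps its methyl group and C7 keeps its furan ring, and the bonds of the furan ring are drawn alike on both sides of the reaction. The two arms of the ring are drawn alike as far as C4 and C5: a methylene group on the sulfur, then a carbon with one hydrogen. They differ one atom further out, with the methyl group on the C9 arm and the furan ring on the C2 arm.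

Counted from the minimum at the reactant end of the path, the energies are electronic, at B3LYP-D3(BJ)/def2-SVP in the gas phase; how far a bond has come is measured by the share made of its change in Wiberg bond order from end to end of the path. The step has a barrier of 21.2 kcal/mol and a reaction energy of +15.0 kcal/mol. At the saddle point C9-S6 measures 2.25 Å (bond order 0.34) and C2-S6 measures 2.56 Å (bond order 0.17). 67%: so far, on the mean, the two breaking bonds have come at the saddle point; over 106 steps of the class, computed alike, the median is 64%, and the middle eight tenths run from 59% to 67%: this step lies at the upper edge of that span, within a point of its end. These steps split at their median reaction energy, +12.3 kcal/mol: the less uphill half has its saddle points at a median of 63%, the other half at 65%: 2 points apart, the less uphill half the less far along, but step by step the tie is weak (a correlation of +0.47 between reaction energy and progress; under +0.50): in this class the two halves do not part clearly; this step is of the more uphill half. Three classes computed alike, in the order of their median reaction energies, each with that median and with the median of how far the bonds have come at its saddle points: 44 steps of the kind an uncatalysed four-centre hydrosilylation of a carbonyl group: -36.5 kcal/mol, 42%; 72 steps of the kind a 1,3-dipolar cycloaddition of a nitrile oxide to a carbonyl group: -27.9 kcal/mol, 30%; this step's own class, 106 steps: +12.3 kcal/mol, 64%. Eight of ten or more of the steps of this step's class keep within 5 points of its median; allow for as much on a next step of the class. With the geometries unchanged, a better level, ωB97M-V/def2-TZVP, gives this step a barrier of 39.0 kcal/mol and a reaction energy of +25.5 kcal/mol. At ωB97M-V/def2-TZVP the median reaction energy for this step's class would be about +22 kcal/mol in place of +12.3 kcal/mol. At ωB97M-V/def2-TZVP the median reaction energy for the 1,3-dipolar cycloaddition of a nitrile oxide to a carbonyl group would be about -38 kcal/mol in place of -27.9 kcal/mol.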